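Which bonds have to be made and broken, and between which named atoms, in `COC(=O)c1ccc([C:11]2=[CH:4][CH2:8][CH:2]=[CH:6][CH2:7]2)cc1>>COC(=O)c1ccc(-[c:11]2[cH:4][cH:8][cH:2][cH:6][cH:7]2)cc1.[H][H]`? The step drawn here, read from left to right, is a loss of dihydrogen from a cyclohexa-1,4-diene to an arene.

One bond has to be made, H8-H7, and two have to be broken, C8-H8 and C7-H7. The two hydrogens stand on different carbons of one six-membered ring, and that ring runs C11, C4, C8, C2, C6, C7 and back to C11. The reactant carries two double bonds in this ring, C4-C11 and C6-C2. C8 and C7 are its two methylene carbons, para to each other, and each bears two hydrogens: H8 and a second hydrogen on C8, H7 and a second hydrogen on C7. Two ring atoms lie between them on either path around the ring, C4 and C11 on one side, C2 and C6 on the other. C4, C2 and C6 bear one hydrogen each. C11 bears no hydrogen; it is the ring atom joined to a benzene ring. That benzene ring carries a methyl ester group para to the link, and no bond of the ester group changes as drawn.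

Within the six-membered ring, C8-C4, C8-C2, C11-C7 and C7-C6 are drawn single in the reactant and gain double-bond character. C4-C11 and C6-C2, drawn double, drop to ring bonds of a benzene ring. The product is a biphenyl with the methyl ester group at a para position: the new benzene ring stands where the diene ring stood, C8 and C7 now bear one hydrogen each, and H8 and H7 leave as dihydrogen.

Both barriers count from the reactant at its lowest located minimum, at B3LYP-D3(BJ)/def2-SVP in the gas phase, with geometries and harmonic frequencies of that level; in this class one molecule passes through the saddle point. Vibrations keep half a quantum each even at absolute zero: the zero-point energy; its change on the way to the saddle point goes into the barrier. In electronic energy 46.2 kcal/mol, with zero-point energy 41.6 kcal/mol: this reaction's correction comes to -4.6 kcal/mol. Over 74 counted reactions of the class: a median of -4.6 kcal/mol, -5.0 kcal/mol to -4.4 kcal/mol for four in five. For a further reaction of the class: its electronic barrier less 4.6 kcal/mol, margin 0.4 kcal/mol: enough in at least four of five counted reactions. For this reaction the median correction gives 41.6 kcal/mol, the computed barrier 41.6 kcal/mol: a gap of 0.0 kcal/mol, inside the margin.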